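Question: how does the ring closure of `C=C/C(O)=C\O` to `OC1=CCC1O` run along its path, where does its transition state lie, and how high is the barrier?

Start with the drawn structures. The labelled reaction is `O/[CH:1]=[C:8](/O)[CH:7]=[CH2:6]>>O[CH:1]1[CH2:6][CH:7]=[C:8]1O`. The four reacting atoms are carbons in a chain: C1, C8, C7 and C6. C1 is a chain end that bears a hydroxyl group and one hydrogen. Its neighbour C8 bears the second hydroxyl group. C7 bears one hydrogen, and C6 is the methylene end. Both hydroxyl groups stay where they are. To reach the product, the new bond C1-C6 forms and joins the two chain ends, so a ring of four carbons closes. Within the chain, C8-C1 drops to a single bond, C7-C6 drops to a single bond, and C8-C7 rises to a double bond. The reacting atoms at the transition state make up this same ring of four atoms.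

What would one expect from the structures alone? The forecaster reasoned that the whole set of double bonds would reorganise in a single pericyclic event with no intermediate. It expected the turning of the chain ends and the closing of the distance between them to go hand in hand. The forecaster judged that the four-membered product should lie above the open reactant in energy. From this the forecaster inferred that the transition state would look like the product. On the height, the forecaster held that such closures should be costly, and it thought that the hydroxyl group at the chain end would take a little off the cost.

Now follow the path from the reactant end. Two conventions come in here: the level is B3LYP-D3(BJ)/def2-SVP in the gas phase and the energies are given in electronic energy, unless something else is named; a barrier is counted from the minimum at the reactant end of the path. Also, by bond order is meant the Wiberg bond order in the IAO basis. The thing to look at near the start of the stretch is the gap between the two chain ends: 4% into the stretch of the path in which the bonds change, the electronic energy at B3LYP-D3(BJ)/def2-SVP in the gas phase stands at 26.3 kcal/mol above the minimum at the reactant end of the path; C1-C6 is 2.60 Å long (bond order 0.15). What to look at next is the same pair of atoms on the product side of the summit, where the ring is closing: 77% into that stretch the energy stands at 36.4 kcal/mol; C1-C6 is 1.97 Å long (bond order 0.81).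

How many stages does the path have? On this, the blind forecast that the path would run in one stage holds: the path has a single stage. Where does the summit stand between the two points? For the position, the transition state lies at 48% of the stretch of the path in which the bonds change, and the blind forecast that the transition state would be late does not hold: judged by how far the bond changes have come, the transition state is central.

How high is the summit? The calculation gives a barrier of 47.6 kcal/mol in electronic energy above the minimum at the reactant end of the path at B3LYP-D3(BJ)/def2-SVP in the gas phase. Energies at a second level on the same geometries give a barrier of 47.8 kcal/mol in electronic energy above the minimum at the reactant end of the path at ωB97M-V/def2-TZVP//B3LYP-D3(BJ)/def2-SVP in the gas phase. On the height, the blind forecast of 38.0 kcal/mol for the barrier in electronic energy above the minimum at the reactant end of the path at B3LYP-D3(BJ)/def2-SVP in the gas phase came out 9.6 kcal/mol too low.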